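Bonds to make and break in `C/[N:9]=[C:1](\C)[O:6][c:5]1ccc(-c2ncco2)cc1>>C[N:9]([C:1](C)=[O:6])[c:5]1ccc(-c2ncco2)cc1`: C5-N9 forms and C5-O6 breaks, which carries the aryl ring from oxygen over to nitrogen. The other two changes sit on the chain between them: O6-C1 rises to a double bond and C1-N9 drops to a single bond. Note on the starting molecule, for later: C1 is an imidoyl carbon with a methyl group on it, double-bonded to N9 and single-bonded to O6. N9 carries a second methyl group. O6 is the link to C5, a carbon of a benzene ring. The two ring carbons next to C5 carry hydrogen only. Across the benzene ring from C5, in the para position, sits an oxazole ring, attached through its carbon between ring oxygen and ring nitrogen. The oxazole has five ring atoms, and its two remaining carbons each carry hydrogen. One molecule in, one molecule out, same atoms, no partner anywhere in the drawing. New in the product: an amide, with O6 now the carbonyl oxygen on C1, and N9 bearing three carbons, namely C1, its methyl carbon and C5.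

For this reaction's class there is a card (the numbers of one class's reactions, counted together), made from 36 reactions that we computed ourselves; as drawn, each is a Chapman rearrangement; these reactions all start from an aryl or pyridin-2-yl N-methylimidate, a phenyl acetimidate with an aryl or furyl group on nitrogen, or phenyl N-(3-methoxyphenyl)formimidate, with a second aromatic ring on the imidoyl carbon, on the ring that shifts or on nitrogen. Measured from the minimum at the reactant end of the path, every barrier here is an electronic energy at ωB97M-V/def2-TZVP//B3LYP-D3(BJ)/def2-SVP in the gas phase. From 39.4 kcal/mol to 44.5 kcal/mol run the middle eight tenths of the card's barriers; the median of all is 41.0 kcal/mol. As an estimate for a member left out, the median of the others has a mean absolute error of 1.8 kcal/mol; for 53% of the members it lies within two kcal/mol. The estimate for this reaction is 41.2 kcal/mol: the median of the members beside it. For this reaction the calculation gives a barrier of 38.6 kcal/mol. Among the card's barriers this one lies under the lower end of the span that holds eight of ten. Estimate and calculation lie 2.6 kcal/mol apart, the estimate too high; on the mean the card errs by 1.8 kcal/mol, so this miss is the larger. At the saddle point, for C5-N9 the card's middle eight tenths run from 1.81 Å to 1.89 Å, the card's estimate is 1.84 Å, the calculated length 1.79 Å; for C5-O6 the card's middle eight tenths run from 1.69 Å to 1.79 Å, the card's estimate is 1.71 Å, the calculated length 1.66 Å.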